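`[H]/N=[C:4](/N)[O:9][CH:1]=O`

Two carbons share the oxygen O9: C4 carries an imine nitrogen and an amino nitrogen, and C1 carries a carbonyl oxygen and the hydrogen H1. `[H]/N=[C:4](/N)[O:9][CH:1]=O>>[H]/N=[CH:4]/N.O=[C:1]=[O:9]`

This step is classed by the bonds that change in it: a carbon-hydrogen bond forms, a carbon-hydrogen bond breaks, a carbon-oxygen bond breaks and a carbon-oxygen single bond becomes a double bond; the other members are steps that start from one molecule, taken from two public data sets and computed anew, that share this pattern. For the class it counts which bonds change and which of them share an atom, nothing else in the molecule; no member has more than 9 non-hydrogen atoms.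

Which molecule is this? It is the formate ester of an isourea, one neutral molecule with no ring as drawn. The imine nitrogen bears one hydrogen, the amino nitrogen two.

Which bonds change? C4-H1 forms between the formyl hydrogen and the carbon that holds both nitrogens. C1-H1 breaks in the same step, which leaves C1 with no hydrogen. C4-O9 breaks in it too, which severs the ester link and leaves O9 on C1 alone. C1-O9 rises to a double bond.

What do the reacting atoms form at the saddle point? They form a ring of four atoms: C4, O9, C1 and H1.

What comes out? Two molecules: formamidine, `[H]/N=[CH:4]/N`, with a new hydrogen on C4, and carbon dioxide, `O=[C:1]=[O:9]`, in which C1 bears two double bonds to oxygen.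

Counted from the minimum at the reactant end of the path: electronic energies, gas phase, geometries from B3LYP-D3(BJ)/def2-SVP throughout.

66.9 kcal/mol at M06-2X/def2-TZVP, 64.4 kcal/mol at ωB97M-V/def2-TZVP: this step's barrier moves by -2.5 kcal/mol between the two. In its class, 64 steps computed alike, the same change comes to -2.3 kcal/mol in the median and to between -2.9 kcal/mol and -1.5 kcal/mol in eight of ten: this step lies inside that span.

The rule to carry over to a next step of this class computed alike: barrier at M06-2X/def2-TZVP plus the class's median gives the barrier at ωB97M-V/def2-TZVP, within 0.8 kcal/mol for eight of ten or more of the steps counted. If nothing is added, this step's barrier at M06-2X/def2-TZVP is 2.5 kcal/mol off the one at ωB97M-V/def2-TZVP; the class's median added gives a sum of 64.6 kcal/mol, 0.2 kcal/mol away: within the allowance. This step belongs to the 64 steps counted.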